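The forecaster thought at once of an acyl carbon handed from one end of an allyl unit to the other. The structures themselves say this much. The reactant `C/[CH:8]=[CH:5]/[CH:1]1CC[C:2]1=O` is a four-membered ring ketone, and ring carbon C1 carries a propenyl chain made of C5, C8 and a methyl group. The product `C[CH:8]1[C:2](=O)CC[CH:1]=[CH:5]1` is a six-membered ring ketone. Between the two drawings C2-C1 breaks and C8-C2 forms. C8-C5 drops to a single bond, and C5-C1 rises to a double bond. The four reacting atoms make up a ring of four at the saddle point.

The forecaster reasoned that opening the small ring at the carbonyl carbon would release energy. It reasoned that both ends of the broken bond would be well supported, with C1 expected to become part of an allyl unit and C2 expected to become an acyl-type centre. The forecaster concluded that the transition state should have a marked two-radical character. It thought that a shift of this kind would be electronically disfavoured, so the barrier was expected to be high for a one-molecule step. The forecaster argued that ring opening and the acyl group should still keep it under that of a plain hydrocarbon analogue. On geometry, the forecaster held that the old bond should be stretched beyond the middle of its change, while the new contact was expected to remain long. The forecaster judged that an old bond largely gone, a new bond hardly made and a product expected to be the more stable side should give a central transition state overall.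

Now to what the calculation gives for the geometry. The saddle point shows C8-C2 at 2.20 Å and C2-C1 at 2.02 Å at the transition state. A word on terms is needed here: by bond order is meant the Wiberg bond order in the IAO basis, by charge the IAO charge, at B3LYP-D3(BJ)/def2-SVP on the data set's geometries. The calculation gives a bond order of 0.39 for C2-C1 at the transition state and a bond order of 0.29 for C8-C2. On how far each has come: C2-C1 has made 59% of its change in bond order, and C8-C2 has made 30% of its change in bond order. The allyl part of the ring of four has a bond order of 1.34 for C8-C5 and a bond order of 1.23 for C5-C1. For the pair of sigma bonds as a whole, the two forming and breaking bonds have made 44% of their change in bond order on average.

The energies need their convention stated: what follows is electronic energy at B3LYP-D3/TZVP in the gas phase wherever nothing else is named, with each barrier counted from the reactant as the data set optimised it on its own. The energies are the RGD1 data set's own, at B3LYP-D3/TZVP; the set assigned the saddle point to this reaction with a trained classifier and reports no path followed from it at a DFT level; bond orders and charges are ours, at B3LYP-D3(BJ)/def2-SVP on the data set's geometries. The calculation gives a 42.7 kcal/mol barrier in electronic energy at B3LYP-D3/TZVP in the gas phase (above the reactant as the data set optimised it on its own). For the balance between the two rings it gives a reaction energy of -21.2 kcal/mol in electronic energy at B3LYP-D3/TZVP in the gas phase (between the molecules of the two sides, each as the data set optimised it on its own). The way back has a reverse barrier of 63.9 kcal/mol in electronic energy at B3LYP-D3/TZVP in the gas phase (above the product as the data set optimised it on its own).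

That leaves the guesses, item by item. On the height of the climb: the blind forecast of 38.0 kcal/mol for the barrier in electronic energy at B3LYP-D3/TZVP in the gas phase (above the reactant as the data set optimised it on its own) came out 4.7 kcal/mol too low. On the new bond: the blind forecast of 2.40 Å for C8-C2 at the transition state came out 0.20 Å too long. On the old bond: the forecast of 2.20 Å for C2-C1 came out 0.18 Å too long. On the look of the saddle point: the blind forecast that the transition state would be central holds: this is a central transition state.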